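The drawn structures set the case: `O([C@@H]1O[C@@H](CO)[C@H]([C@@H]([C@@H]1O)O)O)C[C@@H]1O[C@@H](O[C@H](c2ccccc2)[C:4]#[CH:2])[C@@H](O)[C@H]([C@@H]1O)O.[N-:9]=[N+:7]=[N:5]c1ccc(cc1)OC>>[C@@H]1(CO)O[C@H]([C@@H](O)[C@H]([C@@H]1O)O)OC[C@@H]1O[C@H]([C@@H](O)[C@@H](O)[C@@H]1O)O[C@H](c1ccccc1)[c:4]1[n:9][n:7][n:5]([cH:2]1)-c1ccc(cc1)OC`. The reaction is a cycloaddition of an azide to a terminal alkyne that gives the 1,4-triazole. In the substrate, C2 is the terminal alkyne carbon and bears hydrogen. C4, its alkyne partner, is joined to a carbon that carries a phenyl group and an oxygen linking it to a pair of sugar rings. In the anisyl azide, N5 is bonded to the aromatic ring, N7 is the central nitrogen and N9 is the terminal one. In the product, C2-N5 and C4-N9 are new bonds, and the two molecules share one triazole ring.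

The forecaster was given the structures, the bonds that change, the method and the questions, but no number. The forecaster reasoned that the azide and the alkyne would both have to bend substantially. It judged that the methoxy group should have only a small effect. It expected the oxygen next to the alkyne to help a little. The forecaster argued that the sugars and the phenyl group could make contacts with the azide and its anisyl ring in the gas phase, and these should lower the apparent barrier. It thought that contacts within the sugars might be partly disrupted, and that the gain might be incomplete. It concluded that the barrier should lie beneath that of small model partners.

For the geometry, the forecaster reasoned that the terminal carbon C2 could approach closely and that N5 would tend to run ahead in bonding. It expected the large substituent on C4 to hold N9 farther out. The forecaster concluded that C2-N5 should be the shorter forming bond and C4-N9 the longer.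

The energy comes first. The zero is the separated molecules, in gas-phase electronic energy. The coordinates and energies were computed with OrbMol v2, a neural network potential. The potential approximates ωB97M-V/def2-TZVPD. Geometries and energies both carry a correction from a small network trained on related steps at the potential's target DFT level. For this step the computation gives a barrier that comes to 17.9 kcal/mol. The blind forecast of 17.0 kcal/mol for the barrier lay 0.9 kcal/mol too low. Across the whole step stands a -75.6 kcal/mol reaction energy, between the separate, relaxed molecules of both sides. A single starting conformer stands behind the barrier.

How far have the bonds changed at the transition state? Wiberg bond orders and charges were taken from GFN2-xTB. The two forming bonds show a C2-N5 bond order of 0.25 at the saddle and a C4-N9 bond order of 0.26. Within the partners, the computed structure has a C2-C4 bond order of 2.59 and an N7-N9 bond order of 2.09.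

The distances give the same structure in ångströms. For scale, the product has C2-N5 of length 1.35 Å in the path's last minimum and a C4-N9 distance of 1.36 Å at the product end of the path. The computed saddle point shows a C2-N5 separation of 2.12 Å. The forecast of 2.10 Å for C2-N5 was 0.02 Å too short. On the other forming bond, the saddle point has C4-N9 measuring 2.17 Å at the saddle. The guess of 2.24 Å for C4-N9 ended up 0.07 Å too long.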